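`O=C(NC1(c2ccc(Cl)cc2)CC1)c1c(Cn2cncn2)[c:5](-[c:4]2ccc(Cl)c[cH:10]2)[n:2](-[c:9]2[c:7]([Cl:6])cc(Cl)c[cH:8]2)[n:3]1`

Start at the amide end of the drawing, where a cyclopropane ring carries a chlorophenyl group on the carbon bonded to the amide nitrogen. The carbonyl carbon of that amide sits on a pyrazole ring, whose neighbouring carbon bears a methylene arm ending in a triazole. C5 comes next, holding a chlorophenyl ring through C5-C4, and then N2, which holds a dichlorophenyl ring through N2-C9. That last bond is the moving part. The motion is the passage of two joined aromatic rings through one plane. Next to the axis, C7 bears a chlorine, C8 bears a hydrogen, C5 bears an aryl ring and N3 is bare. In the flat form C5 lines up with C8, and N3 with C7. A second flat form, C5 beside C7, was left out.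

The forecaster, given the drawing alone, began from the pyrazole ring, whose outward-splayed bonds leave the ortho groups somewhat more room than a true biphenyl offers, and judged this flat form the kinder of the two. It took the approach of the chlorine to N3 as mainly a meeting of lone pairs, electrostatic and cheap in steric terms. It saw H8 as the sharper problem: the chlorophenyl ring on C5, held almost perpendicular to the pyrazole by the triazolylmethyl arm, presents its ipso carbon C4 and its face, not an edge hydrogen. At the start it pictured the two rings strongly twisted yet short of orthogonal, with both contacts relieved, the dichlorophenyl ring leaning into an offset stack on its neighbour for dispersion, and weak conjugation across N2-C9 offering only slight opposition. Reaching the flat form, it reasoned, pays for the contact of H8 with C4, the repulsion between chlorine and nitrogen and the lost stacking, offset a little by regained conjugation, by bending at C5 and C9, and by the C5 aryl splaying away. Each term looked limited on its own, and it settled on a moderate total, clearly above a simple aryl pyrazole and far below a hindered biaryl.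

Energies are electronic, for the gas phase, and a barrier counts from the starting minimum. OrbMol v2, a neural network potential taught on ωB97M-V/def2-TZVPD results, gave the structures and energies; only one starting conformer was followed. The calculated path runs from the minimum before the turn to the minimum after the turn, and it passes through a saddle point 10.4 kcal/mol above the start. On the barrier the forecaster said 8.0 kcal/mol, which is 2.4 kcal/mol too low. The two minima lie 0.2 kcal/mol apart, too little to call one the lower. At the saddle point the twist about N2-C9 comes to 2°; it is about 75° before the turn and about 80° after the turn. For the twist at the start the guess was 65°, about 10° too narrow. The dihedral angle C5-N2-C9-C7 is -177° at the saddle point. Two contacts bracket the turning ring. C4···H8 closes to 2.21 Å at the saddle point. N3···Cl6 at 2.82 Å is the closest contact on its side at the saddle point. The geometry around the moving bond completes the account. The angle C5-N2-C9 is 127° before the turn, 131° at the saddle point and 126° after the turn. N2-C9 moves from 1.42 Å through 1.43 Å at the saddle point to 1.42 Å. C5-C4 turns as well on the way.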